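What can be trusted before any calculation? Only what is drawn. In `C[CH:8]=[C:2]=O`, C8 carries a methyl group and one hydrogen and is double-bonded to C2, the central carbon of the ketene, which also holds a doubly bonded oxygen. In `CC(C)(C)C[CH:7]=[O:6]`, C7 carries one hydrogen and a neopentyl group, and O6 is the carbonyl oxygen on C7. The groups beside the reacting atoms are therefore a methyl and a neopentyl.

Which bonds change? The labelled reaction is `C[CH:8]=[C:2]=O.CC(C)(C)C[CH:7]=[O:6]>>CC(C)(C)C[C@H:7]1[C@H:8](C)[C:2](=O)[O:6]1`. C8-C7 forms and C2-O6 forms. C8-C2 drops to a single bond, and C7-O6 drops to a single bond. Each product is a four-membered lactone. Does the fork lie in the bonds, then? It does not: both paths change the same ones. What parts them is a name. The trans lactone path leads to `C[C@@H]1C(=O)O[C@H]1CC(C)(C)C` and the cis lactone path to `C[C@H]1C(=O)O[C@H]1CC(C)(C)C`, with the methyl group and the neopentyl group trans in the one ring and cis in the other.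

What should decide between two such paths? The forecaster pictured O6 reaching for C2 and C7 swinging in toward C8. The forecaster reasoned that the seat of the neopentyl group during this approach would decide the matter. The forecaster argued that the approach to the cis lactone would turn that group away from the methyl on C8. It argued that the approach to the trans lactone would tuck it in against that methyl. The forecaster expected that the cis lactone path would have the lower barrier, and it guessed a figure for the gap.

What follows is electronic energy at ωB97M-V/def2-TZVP on geometries from B3LYP-D3(BJ)/def2-SVP in the gas phase wherever nothing else is named, with each barrier counted from the separated molecules. On the direction of the gap, the blind forecast that the cis lactone path would have the lower barrier does not hold: the barrier in electronic energy above the separated molecules at ωB97M-V/def2-TZVP//B3LYP-D3(BJ)/def2-SVP in the gas phase on the trans lactone path, 22.1 kcal/mol, is lower than that on the cis lactone path, 23.2 kcal/mol. The blind forecast of 1.3 kcal/mol for the gap by which the cis lactone path would lie below the other, both barriers taken in electronic energy above the separated molecules at ωB97M-V/def2-TZVP//B3LYP-D3(BJ)/def2-SVP in the gas phase, came out 2.4 kcal/mol too large.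

A sceptic now wants the structures behind those barriers. At each saddle point, what has become of C8-C7 and C2-O6? Bond orders are Wiberg bond orders in the IAO basis and charges are IAO charges, at B3LYP-D3(BJ)/def2-SVP. The optimised structure on the one path has 2.46 Å for C8-C7 and 1.66 Å for C2-O6 at the transition state of the trans lactone path. The transition state of the trans lactone path is central. Does the cis lactone path look alike? Its optimised structure has 2.36 Å for C8-C7 and 1.76 Å for C2-O6 at the transition state of the cis lactone path. Its place on the path needs stating as well: the transition state of the cis lactone path is early.

With both geometries in hand, the gap can be stated on its own: the barrier in electronic energy above the separated molecules at ωB97M-V/def2-TZVP//B3LYP-D3(BJ)/def2-SVP in the gas phase of the cis lactone path lies 1.1 kcal/mol above that of the trans lactone path. The trans lactone path is favoured over the cis lactone path, of the paths computed.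

And the finished rings? In the calculation, the reaction energy in electronic energy between the separate, relaxed molecules of the two sides at ωB97M-V/def2-TZVP//B3LYP-D3(BJ)/def2-SVP in the gas phase on the trans lactone path, -35.2 kcal/mol, and that on the cis lactone path, -34.4 kcal/mol, are about the same. A check on method is worth asking for: how do the barriers stand at the level used for the geometries? The barrier in electronic energy above the separated molecules at B3LYP-D3(BJ)/def2-SVP in the gas phase on the cis lactone path, 18.9 kcal/mol, is higher than that on the trans lactone path, 17.3 kcal/mol.

That leaves the charges. Which atoms differ at the two saddle points? The two paths are about the same in the charge on C8 and the charge on C2, all at the transition state. The calculation finds 0.22 e on C7 at the transition state of the trans lactone path and 0.24 e on C7 at the transition state of the cis lactone path. O6 remains: the charge on O6 at the transition state of the cis lactone path, -0.40 e, is more negative than that at the transition state of the trans lactone path, -0.34 e. Does the charge on O6 go along with the barrier in this pair?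

In this pair the lower barrier in electronic energy above the separated molecules at ωB97M-V/def2-TZVP//B3LYP-D3(BJ)/def2-SVP in the gas phase goes with the less negative charge on O6 at the transition state.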